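The question is what "the barrier" of the step `Fc1cc(F)cc([C:9]#[N+:1][CH2-:7])c1.Fc1cc(F)cc([C:3]#[N:4])c1>>Fc1cc(F)cc([C:9]2=[N:1][CH2:7][N:4]=[C:3]2c2cc(F)cc(F)c2)c1` amounts to, given that one saddle point can be quoted as several different numbers.

Two bonds have to be made, C9-C3 and C7-N4, and no drawn bond breaks. C9-C3 joins the ring-bearing carbon of `[CH2-:7][N+:1]#[C:9]c1cc(F)cc(F)c1` to the cyano carbon of `[N:4]#[C:3]c1cc(F)cc(F)c1`. C7-N4 joins the methylene end on N1 to the cyano nitrogen. C3-N4 is a triple bond in `N#Cc1cc(F)cc(F)c1` and a double bond in `Fc1cc(F)cc(C2=NCN=C2c2cc(F)cc(F)c2)c1`, and N1-C9 likewise goes from a triple to a double bond. The product contains a five-membered ring. As drawn, from left to right, this step is a 1,3-dipolar cycloaddition of a nitrile ylide to a cyano group.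

Three questions are open. How high is the saddle point? How far does the figure move from one kind of energy to the next? What happens when the zero of the count moves?

For the answer, energies are given in electronic energy at ωB97M-V/def2-TZVP//B3LYP-D3(BJ)/def2-SVP in the gas phase and a barrier is counted from the separated molecules, unless something else is named. The calculation begins with a barrier of 5.8 kcal/mol above the separated molecules, in electronic energy at ωB97M-V/def2-TZVP//B3LYP-D3(BJ)/def2-SVP in the gas phase.

The kind of energy comes up now, term by term. Zero-point energy enters with a barrier of 6.7 kcal/mol above the separated molecules, in electronic energy with zero-point energy at ωB97M-V/def2-TZVP//B3LYP-D3(BJ)/def2-SVP in the gas phase. The enthalpy stands at a barrier of 6.5 kcal/mol above the separated molecules, in enthalpy at ωB97M-V/def2-TZVP//B3LYP-D3(BJ)/def2-SVP in the gas phase. Free energy comes next, with a barrier of 18.9 kcal/mol above the separated molecules, in free energy (harmonic, 1 atm) at ωB97M-V/def2-TZVP//B3LYP-D3(BJ)/def2-SVP in the gas phase. Treating the low modes separately brings a barrier of 20.8 kcal/mol above the separated molecules, in free energy (low modes after Grimme, 1 atm) at ωB97M-V/def2-TZVP//B3LYP-D3(BJ)/def2-SVP in the gas phase.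

The standard state of a free energy for dissolved molecules names the reference concentration at which each species is counted, and changing that reference moves every free energy across which the number of molecules changes. On the harmonic treatment, this change of reference brings a barrier of 17.0 kcal/mol above the separated molecules, in free energy (harmonic, 1 M) at ωB97M-V/def2-TZVP//B3LYP-D3(BJ)/def2-SVP in the gas phase. With the low modes treated as well, the computed value is a barrier of 18.9 kcal/mol above the separated molecules, in free energy (low modes after Grimme, 1 M) at ωB97M-V/def2-TZVP//B3LYP-D3(BJ)/def2-SVP in the gas phase.

From where is the barrier counted? The two molecules can meet in a complex, and that minimum is a starting point of its own. From this zero, the saddle point lies at a barrier of 15.1 kcal/mol above the complex of the two partners, in electronic energy at ωB97M-V/def2-TZVP//B3LYP-D3(BJ)/def2-SVP in the gas phase. The free-energy count gives a barrier of 15.7 kcal/mol above the complex of the two partners, in free energy (low modes after Grimme, 1 M) at ωB97M-V/def2-TZVP//B3LYP-D3(BJ)/def2-SVP in the gas phase. The distance between the two zeros is a matter of the count as well: counted from the complex of the two partners the barrier in electronic energy at B3LYP-D3(BJ)/def2-SVP in the gas phase is 11.6 kcal/mol higher than counted from the separated molecules. The depth of the complex is no sharp number here: in a double-zeta basis close partners borrow each other's basis functions, and that lowers both the complex and the transition state by a few kcal/mol against the separated molecules.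

Where does the step lead? The path ends in a -50.5 kcal/mol reaction energy between the minima at the two ends of the path, in electronic energy at B3LYP-D3(BJ)/def2-SVP in the gas phase. The calculation closes with a -56.6 kcal/mol reaction energy between the minima at the two ends of the path, in electronic energy at ωB97M-V/def2-TZVP//B3LYP-D3(BJ)/def2-SVP in the gas phase.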